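`[CH:8]#[N+:4][NH-:6].CC(C)([N+](=O)[O-])[CH:7]=[O:5]`

What does this step build from its two molecules, and how far is its reaction energy corrected?

Five atoms make up the ring in which the bonds change: C8, N4, N6, C7 and O5. The reaction as drawn is `[CH:8]#[N+:4][NH-:6].CC(C)([N+](=O)[O-])[CH:7]=[O:5]>>CC(C)([N+](=O)[O-])[C@H:7]1[NH:6][N:4]=[CH:8][O:5]1`. As drawn, from left to right, this step is a 1,3-dipolar cycloaddition of a nitrile imine to a carbonyl group.

The left side holds two molecules. One is `[CH:8]#[N+:4][NH-:6]`, a chain of three heavy atoms. Its C8 carries one hydrogen and a triple bond to N4, which bears the positive formal charge, and its N6 carries one hydrogen and the negative formal charge. The other, `CC(C)([CH:7]=[O:5])[N+](=O)[O-]`, is an aldehyde, with one hydrogen on C7 and a double bond from C7 to O5. The carbon next to C7 bears two methyl groups and a nitro group.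

The right side holds one molecule, `CC(C)([C@H:7]1[NH:6][N:4]=[CH:8][O:5]1)[N+](=O)[O-]`, with a five-membered ring of one oxygen, two nitrogens and two carbons. Two bonds are new there: C8-O5 and N6-C7. C8-N4, triple on the left, is a double bond on the right, and O5-C7 drops to a single bond. No bond between the labelled atoms breaks outright. The formal charges on N4 and N6 are gone. C7 is a stereocentre in the product, drawn as one configuration.

A single level serves throughout, B3LYP-D3(BJ)/def2-SVP in the gas phase, for geometries and harmonic frequencies too; both reaction energies are differences between the separate, relaxed molecules of the two sides, product side less reactant side; throughout this class two molecules become one. The correction of this step is +6.2 kcal/mol: its reaction energy is -53.6 kcal/mol in electronic energy and -47.4 kcal/mol with zero-point energy. The correction is a change in zero-point energy, the energy that every vibration keeps even at absolute zero: where two molecules join, part of their translation and rotation turns into new vibrations, which add to the product side's zero-point energy. Whatever the class, over 22,029 computed steps in which two molecules become one, the largest with 28 non-hydrogen atoms, the middle one of the corrections is +4.5 kcal/mol; four in five stay between +3.4 kcal/mol and +5.6 kcal/mol; where no class is known, add 4.5 kcal/mol to the electronic reaction energy and keep a margin of 1.1 kcal/mol. That count is mostly of cycloadditions, though, and a whole class of any kind can lie outside its margin. Narrowed to this class (67 counted steps) the median correction is +5.2 kcal/mol and four in five fall between +4.2 kcal/mol and +6.3 kcal/mol; this step lies inside that range. With the class known, add 5.2 kcal/mol to a further step's electronic reaction energy to get the one with zero-point energy, with a margin of 1.1 kcal/mol, that range's farthest reach from its median; a margin here is on the correction alone, not on the reaction energy's own accuracy. Here the rule by the count of molecules yields -49.1 kcal/mol and the calculation -47.4 kcal/mol: a gap of 1.7 kcal/mol, outside that rule's margin of 1.1 kcal/mol. The class's rule yields -53.6 kcal/mol plus 5.2 kcal/mol, that is -48.4 kcal/mol, and leaves 1.0 kcal/mol to the computed -47.4 kcal/mol: inside the class's margin of 1.1 kcal/mol; on this step the class's rule is the closer of the two.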